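On seeing the two structures, the forecaster reasoned that the trifluoromethyl group would pull electron density out of the alkene. The step drawn here, read from left to right, is a 1,3-dipolar cycloaddition of an azomethine ylide to an alkene. Of the two molecules, partner A is `C=C/[CH:7]=[N+:5](\[CH2-:6])C`, which bears N5, C6 and C7, and partner B is `[CH2:1]=[CH:4]C(F)(F)F`, which bears C1 and C4. As drawn, C7 carries the vinyl group, C6 is a bare methylene end and N5 carries a methyl group. On the other molecule, C4 carries the trifluoromethyl group and C1 is a bare methylene end. C7-C4 and C6-C1 form, C4-C1 drops to a single bond, C7-N5 drops to a single bond, and a five-membered ring closes through N5, C6, C1, C4 and C7.

The forecaster expected partner A to be the electron-rich partner. It reasoned that the filled orbital of partner A would meet the empty orbital of partner B. The forecaster thought that the two ends of partner A would differ. It reasoned that the vinyl group would draw charge away from C7 and leave the larger share of frontier density on C6. It assumed that C1 would carry the larger coefficient of the empty orbital. C6-C1 was expected to be considerably more developed at the transition state than C7-C4. The forecaster expected both distances to stay longer than the finished single bonds, with C6-C1 the shorter of the pair. It expected the strongly exothermic ring closure to place the transition state early along the path. The forecaster judged azomethine ylides to be among the most reactive dipoles. It thought that the trifluoromethyl group would activate the alkene less than a carbonyl group would. It concluded that the barrier above the complex of the two partners would stay above those of strongly conjugating acceptors.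

The calculated geometry of the saddle point is the place to begin. C6-C1 is the bond between the two bare methylene ends. The optimised structure has a C6-C1 distance of 2.35 Å at the transition state. On that bond, the forecast of 2.15 Å for C6-C1 is 0.20 Å shorter than the calculated value. C7-C4 joins the two substituted carbons. Its separation in the same structure is a C7-C4 distance of 2.63 Å. The forecast of 2.45 Å for C7-C4 is 0.18 Å shorter than the calculated value. The closed ring has a C6-C1 distance of 1.54 Å at the product end of the path and a C7-C4 distance of 1.58 Å.

Distances alone leave open how much bonding exists at the saddle point, and a second measure is needed. Here, bond orders are Wiberg bond orders in the IAO basis and charges are IAO charges, at B3LYP-D3(BJ)/def2-SVP. Along the path the bonds change in one stage. The two new bonds stand at a bond order of 0.30 for C6-C1 at the transition state and a bond order of 0.18 for C7-C4. The three bonds inside the partners stand at a bond order of 1.31 for C7-N5, a bond order of 1.64 for C4-C1 and a bond order of 1.31 for N5-C6. Measured against the ring, C6-C1 has covered 25% of the way to its product bond order, and C7-C4 has covered 15% of the way to its product bond order. The two forming bonds have made 20% of their change in bond order on average. The calculation also assigns the structure a synchronicity of 0.74 at the transition state. The blind forecast that the transition state would be early holds: the saddle point is early.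

The next matter is how much charge passes between the two molecules. Partner A has given up 0.19 e of charge at the transition state, and partner B has taken up 0.19 e of charge at the transition state. The frontier orbitals of the separate molecules can be set beside this transfer. Partner A has the HOMO of partner A at -4.2 eV at B3LYP-D3(BJ)/def2-SVP and the LUMO of partner A at -0.9 eV at B3LYP-D3(BJ)/def2-SVP. Partner B has the HOMO of partner B at -8.4 eV at B3LYP-D3(BJ)/def2-SVP and the LUMO of partner B at -0.9 eV at B3LYP-D3(BJ)/def2-SVP. Across the two possible pairings, the gap from the HOMO of partner B to the LUMO of partner A at B3LYP-D3(BJ)/def2-SVP, 7.5 eV, is larger than the gap from the HOMO of partner A to the LUMO of partner B at B3LYP-D3(BJ)/def2-SVP, 3.4 eV.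

Energy comes last, and a convention has to be fixed for it: unless something else is named, an energy here is an enthalpy at ωB97X-D/def2-TZVP on geometries from B3LYP-D3(BJ)/def2-SVP in the gas phase, and a barrier is counted from the complex of the two partners. The cost of bending each molecule into shape is the natural opening. Partner A requires 5.8 kcal/mol of electronic energy to distort partner A into its transition-state shape at B3LYP-D3(BJ)/def2-SVP in the gas phase. Partner B requires 5.3 kcal/mol of electronic energy to distort partner B into its transition-state shape at B3LYP-D3(BJ)/def2-SVP in the gas phase. The two bent molecules then meet with an electronic interaction energy of -19.0 kcal/mol between the two distorted partners at the transition state at B3LYP-D3(BJ)/def2-SVP in the gas phase. The step as a whole comes with a -56.5 kcal/mol reaction energy in enthalpy between the minima at the two ends of the path at ωB97X-D/def2-TZVP//B3LYP-D3(BJ)/def2-SVP in the gas phase. The climb to the saddle point comes out as a barrier in enthalpy above the complex of the two partners at ωB97X-D/def2-TZVP//B3LYP-D3(BJ)/def2-SVP in the gas phase that comes to 3.8 kcal/mol. The blind forecast of 10.0 kcal/mol for the barrier in enthalpy above the complex of the two partners at ωB97X-D/def2-TZVP//B3LYP-D3(BJ)/def2-SVP in the gas phase lies 6.2 kcal/mol over the calculated value.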